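Two reactions come first, the chloro member `Cl[C:7]#[N+:3][O-:2].c1coc([C:4]#[N:8])n1>>Cl[c:7]1[n:3][o:2][c:4](-c2ncco2)[n:8]1` and the trifluoromethyl member `FC(F)(F)[C:7]#[N+:3][O-:2].c1coc([C:4]#[N:8])n1>>FC(F)(F)[c:7]1[n:3][o:2][c:4](-c2ncco2)[n:8]1`. Before any number is let in, a careful reader asks what these two have in common, and the drawn structures settle that much. In each, C7 is bonded to N3 and N3 to O2, with a formal positive charge on N3 and a formal negative charge on O2. The partner is the same in both, `[N:8]#[C:4]c1ncco1`, and its cyano group supplies C4 and N8. Two bonds form, C7-N8 and O2-C4, and the atoms C7, N3, O2, C4 and N8 end up in one new ring. The ring already present in the partner stays attached to C4.

Two further members belong beside these, the methyl member with `C[C:7]#[N+:3][O-:2]` and the vinyl member with `C=C[C:7]#[N+:3][O-:2]`, each meeting that same partner. In all four, the reacting atoms form a ring of five atoms at the transition state. What differs is the group on C7, and C7 is itself a reacting atom, which places the group directly on the new ring. As drawn, the members fall into two groups by the atom bonded to C7: chlorine in the chloro member, carbon in the trifluoromethyl, methyl and vinyl members. Among those three, the trifluoromethyl member has three fluorine atoms on that carbon where the methyl member has three hydrogen atoms, and the vinyl member has a carbon-carbon double bond there.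

The drawings give no heights. Three questions stay open: how high is each barrier, what else changes from member to member alongside it, and how far have the new bonds come at the transition state?

An energy needs its terms stated: energies are given in electronic energy at ωB97M-V/def2-TZVP//B3LYP-D3(BJ)/def2-SVP in the gas phase, unless something else is named, and a barrier is counted from the separated molecules. How high, then, are the barriers? The calculation orders the members, in rising order of the barrier in electronic energy above the separated molecules at ωB97M-V/def2-TZVP//B3LYP-D3(BJ)/def2-SVP in the gas phase: the chloro member, 10.7 kcal/mol; the vinyl member, 12.3 kcal/mol, and the methyl member, 12.6 kcal/mol, about the same; the trifluoromethyl member, 14.7 kcal/mol. How wide is the whole span? It comes to a range of 4.0 kcal/mol between the lowest and the highest value of the barrier in electronic energy above the separated molecules at ωB97M-V/def2-TZVP//B3LYP-D3(BJ)/def2-SVP in the gas phase in the series.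

One quantity at a time has to be tested against those barriers. Now the reaction energies. The computed values stand, in rising order of the reaction energy in electronic energy between the separate, relaxed molecules of the two sides at ωB97M-V/def2-TZVP//B3LYP-D3(BJ)/def2-SVP in the gas phase: the chloro member, -70.4 kcal/mol; the trifluoromethyl member, -65.0 kcal/mol; the vinyl member, -62.5 kcal/mol, and the methyl member, -62.1 kcal/mol, about the same. Does the reaction energy go along with the barrier here?

Among the four members, in three of the five pairs that differ in both, the lower barrier in electronic energy above the separated molecules at ωB97M-V/def2-TZVP//B3LYP-D3(BJ)/def2-SVP in the gas phase goes with the lower reaction energy between the separate, relaxed molecules of the two sides, in the other two with the higher: the two do not go one way together.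

Next come the two new bonds at the transition state. How long is C7-N8 in each member? Across the optimised structures, in rising order of the length of C7-N8 at the transition state: the trifluoromethyl member, 1.95 Å; the vinyl member, 2.05 Å, and the methyl member, 2.06 Å, and the chloro member, 2.07 Å, about the same. And what of O2-C4? In the same structures, in rising order of the length of O2-C4 at the transition state: the methyl member, 2.19 Å, and the vinyl member, 2.22 Å, about the same; the chloro member, 2.27 Å; the trifluoromethyl member, 2.45 Å. Does the O2-C4 distance at the transition state go along with the barrier here?

Among the four members, in three of the five pairs that differ in both, the lower barrier in electronic energy above the separated molecules at ωB97M-V/def2-TZVP//B3LYP-D3(BJ)/def2-SVP in the gas phase goes with the shorter O2-C4 distance at the transition state, in the other two with the longer: the two do not go one way together.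

A distance is one measure of a new bond; how far that bond has come toward the product is another. By bond order is meant the Wiberg bond order in the IAO basis, at B3LYP-D3(BJ)/def2-SVP. Starting with the chloro member, C7-N8 has covered 23% of the way to its product bond order at the transition state of the chloro member, and O2-C4 has covered 17% of the way to its product bond order. Turning to the trifluoromethyl member, C7-N8 has covered 29% of the way to its product bond order at the transition state of the trifluoromethyl member, and O2-C4 has covered 14% of the way to its product bond order. In the vinyl case, C7-N8 has covered 26% of the way to its product bond order at the transition state of the vinyl member, and O2-C4 has covered 19% of the way to its product bond order. The methyl member remains: C7-N8 has covered 25% of the way to its product bond order at the transition state of the methyl member, and O2-C4 has covered 20% of the way to its product bond order. For this member the calculation adds that C7-N8 and O2-C4 are about equally far along at the transition state of the methyl member. Where, finally, do these saddle points stand on the path? The transition state is early in all four members.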